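The first thing the forecaster thought of on seeing the structures was the triple bond and the two groups on its ends. The reaction as drawn is `Clc1ccccc1[C:1]#[N+:9][O-:6].FC(F)(F)[C:5]#[C:3]C(F)(F)F>>FC(F)(F)[c:5]1[c:1](-c2ccccc2Cl)[n:9][o:6][c:3]1C(F)(F)F`. As drawn, from left to right, this step is a 1,3-dipolar cycloaddition of a nitrile oxide to an alkyne. Partner A is `[O-:6][N+:9]#[C:1]c1ccccc1Cl`, which bears C1, O6 and N9, and partner B is `FC(F)(F)[C:5]#[C:3]C(F)(F)F`, which bears C3 and C5.

What changes can be read off the drawing. C1 is the carbon of the nitrile oxide and bears the chlorophenyl ring. O6 is the terminal oxygen on N9. C3 and C5 are the two carbons of the triple bond, and each bears a trifluoromethyl group. C1-C5 forms and O6-C3 forms, in the same step. The product holds a five-membered ring of C1, N9, O6, C3 and C5.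

How high should the barrier be? The forecaster reasoned that the two trifluoromethyl groups would pull electron density out of the triple bond. It expected partner B to be strongly electron-poor and partner A to react as the electron-rich component. That pairing should be favourable and should keep the barrier down. The forecaster argued that the ring on C1 would delocalise the charge of the dipole and would raise the barrier slightly. It also expected the groups on the alkyne to repel the aryl ring as C1 approaches C5. The forecaster guessed a single figure for the barrier above the complex of the two partners.

How long should the forming bonds be? The forecaster reasoned that the carbon end of the dipole should lead, mistaking it for the nucleophilic end, which in a nitrile oxide is the oxygen. It expected C1-C5 to be the shorter of the two at the transition state and O6-C3 the longer.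

What should the transition state look like? The forecaster reasoned that the strongly exothermic closure of the ring should give a transition state that would resemble the reactants, with long forming bonds. It concluded that the transition state would be early.

Now the climb itself. The convention comes first: unless something else is named, barriers are counted from the complex of the two partners and given in electronic energy, in the gas phase, at ωB97M-V/def2-TZVP//B3LYP-D3(BJ)/def2-SVP. One set of structures, the saddle point and the minima on both sides as optimised at B3LYP-D3(BJ)/def2-SVP, gives a barrier in electronic energy above the complex of the two partners in the gas phase of 11.9 kcal/mol at B3LYP-D3(BJ)/def2-SVP, 15.0 kcal/mol at M06-2X/6-311+G(d,p), 11.4 kcal/mol at PBE0-D3(BJ)/def2-SVP, 14.2 kcal/mol at ωB97X-D/def2-SVP and 13.3 kcal/mol at ωB97M-V/def2-TZVP. The blind forecast of 12.0 kcal/mol for the barrier in electronic energy above the complex of the two partners at ωB97M-V/def2-TZVP//B3LYP-D3(BJ)/def2-SVP in the gas phase was 1.3 kcal/mol too low, which counts as a hit. For the step as a whole, the calculation arrives at a reaction energy of -82.5 kcal/mol between the minima at the two ends of the path, in electronic energy at ωB97M-V/def2-TZVP//B3LYP-D3(BJ)/def2-SVP in the gas phase.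

Next, the geometry of the saddle point. The optimised structure has C1-C5 at 2.30 Å at the transition state. The forecast of 2.20 Å for C1-C5 was 0.10 Å too short, which counts as a hit. The same structure has O6-C3 at 2.19 Å. The forecast of 2.40 Å for O6-C3 was 0.21 Å too long. The guess that C1-C5 would be the shorter of the two at the transition state did not hold. The finished ring carries C1-C5 at 1.44 Å at the product end of the path and O6-C3 at 1.33 Å.

What passes between the partners on the way up? By bond order is meant the Wiberg bond order in the IAO basis, by charge the IAO charge, at B3LYP-D3(BJ)/def2-SVP. Partner A has given up 0.12 e of charge at the transition state, and partner B has taken up 0.12 e of charge at the transition state. On the orbital side, the gap from the HOMO of partner A to the LUMO of partner B at B3LYP-D3(BJ)/def2-SVP, 5.3 eV, is smaller than the gap from the HOMO of partner B to the LUMO of partner A at B3LYP-D3(BJ)/def2-SVP, 7.8 eV.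

What does bending the partners cost? Here the electronic distortion energy of partner B at B3LYP-D3(BJ)/def2-SVP in the gas phase, 8.8 kcal/mol, is smaller than that of partner A, 15.0 kcal/mol. The distorted pair also shows an electronic interaction energy of -19.4 kcal/mol between the two distorted partners at the transition state at B3LYP-D3(BJ)/def2-SVP in the gas phase.

How far have the bonds come at the saddle point? Along the path, the path has a single stage. The new bonds stand at a C1-C5 bond order of 0.23 at the transition state and an O6-C3 bond order of 0.23. Beside them stand an N9-O6 bond order of 1.42, a C1-N9 bond order of 2.12 and a C5-C3 bond order of 2.53. At the transition state, O6-C3 and C1-C5 are about equally far along. C1-C5 has covered 18% of the way to its product bond order at the transition state, and O6-C3 has covered 19% of the way to its product bond order. On average the two forming bonds stand at 19% of their change in bond order. The blind forecast that the transition state would be early holds: this is an early transition state.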